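Look at the reaction as drawn and ask which bonds have to be made and which broken: `COC(=O)[N-:2]/[N+:9](C)=[N:5]/C.C[C:3]#[CH:7]>>COC(=O)[N:2]1[N:9](C)[N:5](C)[CH:7]=[C:3]1C`. The step drawn here, read from left to right, is a 1,3-dipolar cycloaddition of an azimine to an alkyne. N5-C7 and N2-C3 are the two bonds that form, and no bond breaks. What does the azimine bring? It brings a chain of three nitrogens. N2 carries the formal negative charge and a methoxycarbonyl group, N9 carries the formal positive charge and a methyl group, and N5 carries a methyl group. And the alkyne? It is propyne, in which C7 is the terminal carbon with its hydrogen and C3 bears a methyl group. Which end of the chain meets which carbon? The methyl-bearing N5 bonds to the terminal C7, and N2, with its methoxycarbonyl group, bonds to the methyl-bearing C3. Now look at the multiple bonds. N5-N9 drops to a single bond, and the triple bond C7-C3 becomes a double bond. The product has no formal charges left, and it is a five-membered ring of three nitrogens and two carbons. The structures are the gas-phase ones throughout, and a solvent model is laid on them in single-point calculations; as its zero a barrier has the separated molecules; one level serves throughout, B3LYP-D3(BJ)/def2-SVP, and the energies are electronic. In the gas phase this step's barrier is 6.1 kcal/mol; in a conductor-like polarizable continuum model of toluene it is 8.4 kcal/mol: the change of medium shifts the barrier by +2.3 kcal/mol. Taking the 406 counted steps of the class together, this change of medium moves the barrier by +2.0 kcal/mol in the median; +0.8 kcal/mol to +3.3 kcal/mol covers eight of ten steps; this step is one of the counted; it lies within that span. Turning to a further step of this class, add 2.0 kcal/mol to its barrier in the gas phase to estimate the one in the conductor-like model of toluene, the margin being 1.3 kcal/mol (so far does the span reach from its median); that margin is on the change of medium alone; with 1.3 kcal/mol of margin on 2.0 kcal/mol, eight cases of ten share the sign of the shift, while its size runs from +0.8 kcal/mol to +3.3 kcal/mol. On the present step 6.1 kcal/mol plus 2.0 kcal/mol comes out at 8.1 kcal/mol; computed in the conductor-like model of toluene, the barrier is 8.4 kcal/mol; the two lie 0.3 kcal/mol apart, inside the margin; the barrier in the gas phase, left as it is, lies 2.3 kcal/mol from the value computed in the conductor-like model of toluene.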